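Question: which bonds change in the step `C[Si](C)(C)[C:8]1=[CH:4][CH2:1][O:6][C:7](=O)[CH2:5]1>>C[Si](C)(C)[C:8]([CH:4]=[CH2:1])=[CH2:5].O=[C:7]=[O:6]`, and how high is its barrier?

As drawn, from left to right, this step is a retro-hetero-Diels-Alder loss of carbon dioxide from a 3,6-dihydro-2-pyranone to a diene.

The trimethylsilyl group sits on C8, a ring carbon joined to C4 by a double bond and to C5 by a single bond. C4 carries one hydrogen. C5 is a methylene carbon between C8 and the carbonyl carbon C7, and C1 is a methylene carbon between C4 and the ring oxygen O6. C7 is singly bonded to O6, which closes a six-membered ring. Two ring bonds break: C5-C7 and C1-O6. C5-C8 rises to a double bond, and C4-C1 rises to a double bond. C8-C4 drops to a single bond. O6-C7 rises to a double bond. The diene chain of the product runs C1, C4, C8, C5, with methylene ends at C1 and C5. In the carbon dioxide, C7 stands between O6 and its carbonyl oxygen.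

Barriers are heights above the reactant at its lowest located minimum; the structures are the gas-phase ones throughout, and a solvent model is laid on them in single-point calculations; barriers are told in electronic energy, at B3LYP-D3(BJ)/def2-SVP. In the gas phase this step's barrier is 39.2 kcal/mol; in a conductor-like polarizable continuum model of toluene it is 38.2 kcal/mol: the change of medium shifts the barrier by -1.0 kcal/mol. Taking the 493 counted steps of the class together, the same change of medium shifts the barrier by -1.2 kcal/mol in the median, and by -2.2 kcal/mol to -0.4 kcal/mol in eight of ten; this step is one of the counted; it lies within that span. With a further step of the class in view, to get the barrier in the conductor-like model of toluene, take 1.2 kcal/mol off the one in the gas phase, the margin being 1.0 kcal/mol (so far does the span reach from its median); the margin is on the shift alone, not on how true the continuum model is; more than half of the median shift is margin here (1.0 kcal/mol of 1.2 kcal/mol): the direction carries to a further step, the size much less so. Taking this step as the case, 39.2 kcal/mol less 1.2 kcal/mol is 38.0 kcal/mol, beside 38.2 kcal/mol computed in the conductor-like model of toluene; the gap, 0.2 kcal/mol, lies inside the margin; without the 1.2 kcal/mol of the rule the gap is 1.0 kcal/mol.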